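On seeing the two structures, the forecaster thought of one cyclic event that would involve both molecules. Drawn with labels on the reacting atoms, the step is `[NH:6]=[NH:9].N#Cc1cccc([CH:4]=[O:5])c1>>N#Cc1cccc([CH2:4][OH:5])c1.[N:6]#[N:9]`. As drawn, from left to right, this step is a transfer of two hydrogens from cis-diimide to a carbonyl group. Partner A is `[NH:6]=[NH:9]`, which bears H9, N6, H6 and N9, and partner B is `N#Cc1cccc([CH:4]=[O:5])c1`, which bears C4 and O5.

Partner A consists of two doubly bonded nitrogens, with H6 on N6 and H9 on N9. Partner B holds its carbonyl group, C4 doubly bonded to O5, on a benzene ring that also bears a cyano group. In the drawing, H6-C4 and H9-O5 form, while H6-N6 and N9-H9 break. The product side shows N6 triple-bonded to N9 and C4 singly bonded to O5.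

The forecaster reasoned that O5 would be the basic end of the carbonyl group. It thought the nitrogen-hydrogen bond of partner A somewhat acidic. The hydrogen H9 should therefore run ahead and stand close to O5 at the transition state. H6 was thought to behave like a hydride on its way to C4. It should lag and stay fairly close to N6. The forecaster judged that formation of the nitrogen-nitrogen triple bond would make the step strongly downhill. That pull should favour the reactant side in the stretching of the nitrogen-hydrogen bonds. The forming bond to O5 should nevertheless be advanced. The forecaster concluded that these tendencies would balance in a central transition state. For a cyclic transfer with this uneven character, the forecaster guessed a single figure for the barrier above the complex of the two partners.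

What does the saddle point look like? The calculation locates it with a single imaginary frequency of 655i cm-1. Of the stretching of the four forming and breaking bonds in the imaginary mode, H6-C4 makes up 33%, and of the stretching of the four forming and breaking bonds in the imaginary mode, H9-O5 makes up 38%. Of the stretching of the four forming and breaking bonds in the imaginary mode, H6-N6 makes up 13%, and of the stretching of the four forming and breaking bonds in the imaginary mode, N9-H9 makes up 15%.

The geometry can now be taken one bond at a time, beginning on the oxygen side. The optimised structure has H9-O5 at 1.39 Å at the transition state. The forecast of 1.25 Å for H9-O5 came out 0.14 Å too short. The same bond ends with H9-O5 at 0.97 Å at the product end of the path.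

On the nitrogen side, the path opens with H6-N6 at 1.07 Å at the reactant end of the path and arrives at H6-N6 at 1.15 Å at the transition state. For this bond, the forecast of 1.20 Å for H6-N6 came out 0.05 Å too long, which counts as a hit. The other bond from nitrogen to hydrogen opens with N9-H9 at 1.06 Å at the reactant end of the path. At the saddle point, H6-N6 at the transition state, 1.15 Å, and N9-H9, 1.15 Å, are about the same. The carbon side remains: the computed saddle point has H6-C4 at 1.62 Å at the transition state, and the path closes with H6-C4 at 1.11 Å at the product end of the path.

Energies come next. Unless something else is named, an energy here is an electronic energy at ωB97M-V/def2-TZVP on geometries from B3LYP-D3(BJ)/def2-SVP in the gas phase, and a barrier is counted from the complex of the two partners. Across the whole step, the calculation arrives at a reaction energy of -68.3 kcal/mol in electronic energy between the minima at the two ends of the path at ωB97M-V/def2-TZVP//B3LYP-D3(BJ)/def2-SVP in the gas phase. For the climb itself, on the geometries optimised at B3LYP-D3(BJ)/def2-SVP, the saddle point's and those of the minima on both sides, the barrier in electronic energy above the complex of the two partners in the gas phase comes to 1.4 kcal/mol at B3LYP-D3(BJ)/def2-SVP, 2.7 kcal/mol at B3LYP-D3(BJ)/def2-TZVP, 3.9 kcal/mol at M06-2X/6-311+G(d,p), 5.1 kcal/mol at ωB97X-D/6-311+G(d,p) and 5.4 kcal/mol at ωB97M-V/def2-TZVP. The blind forecast of 25.0 kcal/mol for the barrier in electronic energy above the complex of the two partners at ωB97M-V/def2-TZVP//B3LYP-D3(BJ)/def2-SVP in the gas phase came out 19.6 kcal/mol too high.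

What does the climb cost each molecule? The electronic distortion energy of partner A at B3LYP-D3(BJ)/def2-SVP in the gas phase, 9.0 kcal/mol, is larger than that of partner B, 5.0 kcal/mol. Set against these costs stands an electronic interaction energy of -20.7 kcal/mol between the two distorted partners at the transition state at B3LYP-D3(BJ)/def2-SVP in the gas phase.

How far have the bonds moved at this point? For that question, by bond order is meant the Wiberg bond order in the IAO basis, by charge the IAO charge, at B3LYP-D3(BJ)/def2-SVP. Among the forming bonds, the saddle point has H6-C4 with a bond order of 0.21 at the transition state and H9-O5 with a bond order of 0.26. The breaking bonds keep H6-N6 with a bond order of 0.69 and N9-H9 with a bond order of 0.63. The remaining pair in the structure has N6-N9 with a bond order of 2.22 and C4-O5 with a bond order of 1.49.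

The movement of charge between the partners is the next question. Partner A has given up 0.21 e of charge at the transition state, and partner B has taken up 0.21 e of charge at the transition state. At the carbonyl carbon, the path opens with a charge of 0.19 e on C4 at the reactant end of the path, and the saddle point has a charge of 0.11 e on C4 at the transition state.

Progress can also be stated bond by bond. H6-C4 has covered 17% of the way to its product bond order, and H9-O5 has covered 22% of the way to its product bond order. H6-N6 has covered 19% of the way to its product bond order, and N9-H9 has covered 22% of the way to its product bond order. The four forming and breaking bonds have made 20% of their change in bond order on average. The structure carries a synchronicity of 0.93 at the transition state. Along the path the bonds change in one stage. On the position of the saddle point along the path, the blind forecast that the transition state would be central does not hold: the saddle point is early.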